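In `C=[C:7](C)[CH:5](C[C:8](O)=[O:4])[NH2:3]>>[H]/[N:3]=[CH:5]/C[C:8](O)([OH:4])[C:7](=C)C`, the bonds to be made are C8-C7 and O4-H3, and the bonds to be broken are C5-C7 and N3-H3. The steps of one class all share one pattern of changing bonds between the same elements; in this step a carbon-carbon bond forms, a hydrogen-oxygen bond forms, a carbon-carbon bond breaks, a hydrogen-nitrogen bond breaks, a carbon-nitrogen single bond becomes a double bond and a carbon-oxygen double bond becomes a single bond; the members are steps that start from one molecule, taken from a public data set and computed anew. Of a structure only the changing bonds, and which of them have an atom in common, decide on membership; 10 non-hydrogen atoms is the largest member's size.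

What is the reactant? `C=[C:7](C)[CH:5]([NH2:3])C[C:8](=[O:4])O` is an open-chain carboxylic acid. Its acid carbon C8 holds a hydroxyl group and the carbonyl oxygen O4, and a methylene link joins C8 to C5. C5 bears one hydrogen, the amino nitrogen N3 and the alkene carbon C7; C7 in turn carries a methyl group and a terminal methylene. H3 is one of the two hydrogens on N3.

Which atoms exchange partners? C7 trades its neighbour C5 for C8, and H3 trades N3 for O4. At the saddle point the reacting atoms C5, C7, C8, O4, H3 and N3 form a ring of six atoms.

What is new in the product `[H]/[N:3]=[CH:5]/C[C:8](O)([OH:4])[C:7](=C)C`? C5-N3 rises to a double bond, and N3 is now an imine nitrogen bearing one hydrogen. C8-O4 drops to a single bond, and C8 now bears two hydroxyl groups, one of them O4 with the former H3, beside C7.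

The two barriers are taken from the minimum at the reactant end of the path; one level serves throughout, B3LYP-D3(BJ)/def2-SVP in the gas phase, for geometries and harmonic frequencies too; in this class one molecule passes through the saddle point. No vibration is ever at rest; what all of them keep at absolute zero is the zero-point energy, and its change enters the barrier. The electronic barrier of this step, 71.3 kcal/mol, becomes 68.1 kcal/mol with zero-point energy: the correction amounts to -3.2 kcal/mol. Among 53 steps of this class the correction runs from -4.6 kcal/mol to -1.9 kcal/mol in four cases of five, with -3.3 kcal/mol as its median; the step told here lies inside that range. An estimate for a further step of the class: its electronic barrier with 3.3 kcal/mol taken off, give or take 1.4 kcal/mol; at least four counted steps in five bear that out. Here: 71.3 kcal/mol less 3.3 kcal/mol leaves 68.0 kcal/mol, against 68.1 kcal/mol computed: 0.1 kcal/mol apart, inside the margin.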